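The forecaster thought at once of a methoxy group walking along a three-carbon chain. The structures say as much. In `C=[C:3]([O:5]C)/[C:9](N)=[C:6](\C)O` the methoxy oxygen O5 sits on C3, the amino group sits on C9, and C6 carries a methyl group and a hydroxyl group. In `C=[C:3]=[C:9](N)[C@@:6](C)(O)[O:5]C` the same oxygen sits on C6. C3-O5 breaks and C6-O5 forms. In the drawings C9-C6 drops to a single bond and C3-C9 rises to a double bond. C3 ends as the middle carbon of an allene, and C6 ends as a saturated carbon. The reacting atoms C3, C9, C6 and O5 make up a ring of four atoms at the transition state.

The forecaster reasoned, mistakenly, that the amino lone pair on C9 could push electrons toward C3 as the oxygen departs; in the reactant that lone pair feeds C6 instead. It reasoned that the hydroxyl group on C6 would steady positive character growing there. From that mistaken view of the amino group, the forecaster pictured something like a methoxide gliding over an amino-stabilised allyl cation, though a donor on the middle carbon cannot take up the cation's charge by resonance. That picture should bring the barrier down against a plain hydrocarbon case, but the forecaster thought that charge separation would be penalised without a surrounding medium. The forecaster argued that the allene product gives up the conjugation of the diene and the enol, so the step should cost energy. From that cost it inferred that the transition state would lie toward the product side. Both carbon-oxygen distances were expected to be long, since the forecaster thought the oxygen would have to pass over C9.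

Geometry comes ahead of energy. At the start the optimised structure has C3-O5 at 1.37 Å at the reactant end of the path, and at the saddle point it has C3-O5 at 1.66 Å at the transition state. On this departing bond, the forecast of 2.05 Å for C3-O5 is 0.39 Å longer than the calculated value. The arriving bond is found with C6-O5 at 1.71 Å, on its way to C6-O5 at 1.40 Å at the product end of the path. The blind forecast of 1.98 Å for C6-O5 at the transition state is 0.27 Å longer than the calculated value.

How far have the two bonds come by then? A convention is needed: bond orders are Wiberg bond orders in the IAO basis and charges are IAO charges, at B3LYP-D3(BJ)/def2-SVP. The saddle point shows a bond order of 0.58 for C6-O5 at the transition state and a bond order of 0.61 for C3-O5. In the carbon chain it shows a bond order of 1.01 for C9-C6 and a bond order of 1.44 for C3-C9. By this count, the two forming and breaking bonds have made 50% of their change in bond order on average. As for where the saddle point lies, the blind forecast that the transition state would be late does not hold: the transition state is central.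

What remains is the height of the climb. For the energies, the level is ωB97M-V/def2-TZVP//B3LYP-D3(BJ)/def2-SVP in the gas phase and the energies are given in electronic energy, unless something else is named; a barrier is counted from the minimum at the reactant end of the path. Between the two ends the calculation finds a reaction energy of 8.3 kcal/mol in electronic energy between the minima at the two ends of the path at ωB97M-V/def2-TZVP//B3LYP-D3(BJ)/def2-SVP in the gas phase. The climb to the four-membered ring comes out as a barrier of 67.7 kcal/mol in electronic energy above the minimum at the reactant end of the path at ωB97M-V/def2-TZVP//B3LYP-D3(BJ)/def2-SVP in the gas phase. Set against that number, the blind forecast of 38.0 kcal/mol for the barrier in electronic energy above the minimum at the reactant end of the path at ωB97M-V/def2-TZVP//B3LYP-D3(BJ)/def2-SVP in the gas phase lies 29.7 kcal/mol under the calculated value.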